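Study notes, for my later self, on this step: `C[C:6]1(C)[C:9](=O)[CH:3]=[C:5]1C=O>>C[C:6](C)=[C:5](C=O)[CH:3]=[C:9]=O`.

At first sight of these structures the forecaster pictured a thermal ring opening with the pi system reorganising in one move.

Let me read the drawing myself before going on. The four-membered ring holds C9, C3, C5 and C6. C9 carries the ring carbonyl, C3 and C5 share the ring double bond, C5 bears the formyl group, and C6 bears two methyl groups. Going to the right-hand side, C9-C6 breaks, so the ring opens. C9 becomes the central carbon of a ketene, C3-C5 drops to a single bond, C5-C6 rises to a double bond, and C9-C3 rises to a double bond.

The step drawn here, read from left to right, is an electrocyclic ring opening of a cyclobutenone to a vinylketene.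

The forecaster reasoned that the two methyl groups would end up on a tetrasubstituted alkene, which should lower the product energy and modestly lower the barrier. It expected the formyl group on C5 to give a small extra stabilisation of the transition state, where its conjugation should be partly developed. The forecaster judged that the loss of a ketone for a ketene would offset part of the driving force, and that the overall step would be roughly thermoneutral to mildly exothermic. The forecaster concluded that this ring should open around or somewhat above room temperature, and it guessed a barrier from that. The forecaster expected C9-C6 at the transition state to be stretched well beyond a normal single bond and still not fully severed. The forecaster reasoned that a step so close to thermoneutral would put the transition state midway along the path, and it concluded that the transition state would be central.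

Now the calculation. The transition state has a single imaginary frequency of 568i cm-1, and the path has a single stage.

The bond that breaks comes next. The optimised structures have a C9-C6 distance of 1.57 Å at the reactant end of the path and a C9-C6 distance of 2.09 Å at the transition state. The forecast of 2.15 Å for C9-C6 is 0.06 Å longer than the calculated value and counts as a hit.

The charges are IAO charges and the bond orders are of Wiberg's kind, in the IAO basis, at B3LYP-D3(BJ)/def2-SVP. At one end of the breaking bond the calculation has C9 with a charge of 0.37 e at the reactant end of the path and C9 with a charge of 0.38 e at the transition state. At the other end it has C6 with a charge of 0.00 e at the reactant end of the path and C6 with a charge of 0.00 e at the transition state.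

How far have the bonds come? The breaking bond shows a C9-C6 bond order of 0.41, and C9-C6 stands at 58% of its change in bond order. Around the rest of the ring stand a C9-C3 bond order of 1.34, a C5-C6 bond order of 1.25 and a C3-C5 bond order of 1.37. The blind forecast that the transition state would be central holds: this is a central transition state.

Energies last. The level is B3LYP-D3(BJ)/def2-TZVP//B3LYP-D3(BJ)/def2-SVP in the gas phase and the energies are given in free energy (harmonic, 1 M), unless something else is named; a barrier is counted from the reactant at its lowest located minimum. For the overall step the calculation gives a -13.7 kcal/mol reaction energy in free energy (harmonic, 1 M) between the separate, relaxed molecules of the two sides at B3LYP-D3(BJ)/def2-TZVP//B3LYP-D3(BJ)/def2-SVP in the gas phase. The climb to the transition state comes out as a 24.5 kcal/mol barrier in free energy (harmonic, 1 M) above the reactant at its lowest located minimum at B3LYP-D3(BJ)/def2-TZVP//B3LYP-D3(BJ)/def2-SVP in the gas phase. The blind forecast of 27.0 kcal/mol for the barrier in free energy (harmonic, 1 M) above the reactant at its lowest located minimum at B3LYP-D3(BJ)/def2-TZVP//B3LYP-D3(BJ)/def2-SVP in the gas phase lies 2.5 kcal/mol over the calculated value.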